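In `NC(N)=C(N)[C:9](N)=[O:6].[H][H]>>NC(N)=C(N)[CH:9](N)[OH:6]` the bonds to be made are C9-Ha and O6-Hb, the bond to be broken is Hb-Ha, and C9-O6 is also on the list. The bonds that change in this step: a carbon-hydrogen bond forms, a hydrogen-oxygen bond forms, a hydrogen-hydrogen bond breaks and a carbon-oxygen double bond becomes a single bond; the members of its class, steps that start from two molecules, drawn from a public data set and recomputed here, share this pattern. Of a structure only the changing bonds, and which of them have an atom in common, decide on membership; 9 non-hydrogen atoms is the largest member's size.

Read as a synthetic chemist reads it, this is hydrogen added straight across an amide carbonyl, with no metal and no third molecule drawn in the equation. One partner is a primary amide. Its carbonyl carbon, C9, carries O6, an amino group and an alkene carbon that bears an amino group of its own. The other end of that carbon-carbon double bond carries two further amino groups, giving four amino groups on a chain of three carbons. O6 has C9 as its one neighbour. The other partner is a hydrogen molecule, whose two atoms, Hb and Ha, have each other as their one neighbour. Ha goes to C9 and Hb goes to O6, and C9-O6 drops to a single bond. At the saddle point C9, O6, Hb and Ha form a ring of four atoms. The product is `NC(N)=C(N)[CH:9](N)[OH:6]`, a hemiaminal: C9 now bears Ha, and O6 with Hb is a hydroxyl group on that carbon.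

The geometries come from B3LYP-D3(BJ)/def2-SVP; the barriers, electronic energies in the gas phase, count from the separated molecules. Between B3LYP-D3(BJ)/def2-SVP and ωB97M-V/def2-TZVP this step's barrier moves by +3.1 kcal/mol: from 62.2 kcal/mol to 65.3 kcal/mol. Among the 44 steps of its class computed alike the median move is +2.1 kcal/mol; between +0.9 kcal/mol and +3.1 kcal/mol lie eight of ten: this step lies at the upper edge of that span. What to allow for on a next step of this class computed alike: 1.2 kcal/mol around the barrier at B3LYP-D3(BJ)/def2-SVP with the class's median added, as in eight of ten or more of these steps. With nothing added this step's barriers at B3LYP-D3(BJ)/def2-SVP and at ωB97M-V/def2-TZVP lie 3.1 kcal/mol apart; with the median added the sum reads 64.3 kcal/mol and misses by 1.0 kcal/mol: within the allowance. This step is itself among the 44 steps counted.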